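On seeing the structures, the forecaster thought of a four-membered lactone ring falling apart into a ketene and formaldehyde. What can be read from the drawing alone? The reactant is `CC(=O)N(C)[C@H:8]1[CH2:9][O:2][C:4]1=O`, and its ring runs through C8, C9, O2 and C4. An amide nitrogen sits on C8, and C4 carries the carbonyl oxygen. The products are `CC(=O)N(C)[CH:8]=[C:4]=O` and `[CH2:9]=[O:2]`. C8-C9 breaks and O2-C4 breaks, while C8-C4 rises to a double bond and C9-O2 rises to a double bond.

What would such a step cost? The forecaster reasoned that a bonded ring would be traded for two separate unsaturated fragments. It reasoned that these fragments would recombine readily, and that this would push the forward barrier up. It argued that a concerted path would have to pass through a strongly twisted geometry. It also expected the nitrogen on C8 to lower the barrier somewhat by delocalizing the charge developing as C8-C9 lengthened.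

And what shape should the top of the barrier have? The forecaster assumed an asynchronous path. It concluded that C8-C9 would be the more broken bond at the transition state, and that O2-C4 would be only moderately stretched. It argued that the step would be endothermic and that the transition state would look like nearly separated fragments, so the position should be late.

Each of these claims needs a number before it can be weighed. Is there a genuine saddle point to talk about? The structure in question carries a single imaginary frequency of 363i cm-1. How are heights to be counted? Barriers are counted from the minimum at the reactant end of the path; unless something else is named they are given in electronic energy, in the gas phase, at ωB97M-V/def2-TZVP//B3LYP-D3(BJ)/def2-SVP. What does the whole step cost between its two ends? The calculation assigns it a 36.3 kcal/mol reaction energy in electronic energy between the minima at the two ends of the path at ωB97M-V/def2-TZVP//B3LYP-D3(BJ)/def2-SVP in the gas phase. And the climb itself? For that the calculation gives a barrier in electronic energy above the minimum at the reactant end of the path at ωB97M-V/def2-TZVP//B3LYP-D3(BJ)/def2-SVP in the gas phase that comes to 57.2 kcal/mol. The blind forecast of 52.0 kcal/mol for the barrier in electronic energy above the minimum at the reactant end of the path at ωB97M-V/def2-TZVP//B3LYP-D3(BJ)/def2-SVP in the gas phase lies 5.2 kcal/mol under the calculated value.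

Next, the geometry, one breaking bond at a time. The carbon-carbon bond needs its starting value as well as its value at the top. The path opens with a C8-C9 distance of 1.55 Å at the reactant end of the path and reaches a C8-C9 distance of 2.58 Å at the transition state. The forecast of 2.25 Å for C8-C9 is 0.33 Å shorter than the calculated value. The same two values are needed for the carbon-oxygen bond. Here the path opens with an O2-C4 distance of 1.37 Å at the reactant end of the path and reaches an O2-C4 distance of 1.75 Å at the transition state. The forecast of 1.85 Å for O2-C4 is 0.10 Å longer than the calculated value and counts as a hit.

Distances alone leave a question open: how much bonding remains in each link? The charges are IAO charges and the bond orders are of Wiberg's kind, in the IAO basis, at B3LYP-D3(BJ)/def2-SVP. The bond order of O2-C4 at the transition state, 0.46, is larger than that of C8-C9, 0.20. The two ring bonds that stay carry a C8-C4 bond order of 1.39 at the transition state and a C9-O2 bond order of 1.56.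

Where does the charge go on the ring atoms? The path takes us from C8 with a charge of -0.08 e at the reactant end of the path to C8 with a charge of -0.23 e at the transition state. At the carbonyl carbon it runs from C4 with a charge of 0.51 e at the reactant end of the path to C4 with a charge of 0.41 e at the transition state. The formaldehyde carbon goes from C9 with a charge of -0.06 e at the reactant end of the path to C9 with a charge of 0.06 e at the transition state. Its oxygen goes from O2 with a charge of -0.35 e at the reactant end of the path to O2 with a charge of -0.31 e at the transition state.

What motion carries the system across the top? In that mode, C8-C9 makes up 14% of the stretching of the two breaking bonds in the imaginary mode, and O2-C4 makes up 86% of the stretching of the two breaking bonds in the imaginary mode.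

One thing is left to establish: how far has each breaking bond come? C8-C9 has made 80% of its change in bond order at the transition state, and O2-C4 has made 57% of its change in bond order. On average the two breaking bonds stand at 68% of their change in bond order, with a synchronicity of 0.83 at the transition state. Along the path the bonds change in one stage. The blind forecast that the transition state would be late holds: the saddle point is late.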